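At the reactant end of the path, before any bond has started to change, the whole step can be read from the drawing: `C[C:5]1=[CH:4][C@H:8]2[C:10](=O)[O:7][C@@H:2]1[CH:9]=[C:11]2C(F)(F)F>>C[c:5]1[cH:4][cH:8][c:11](C(F)(F)F)[cH:9][cH:2]1.O=[C:10]=[O:7]`. On the left stands the bicyclic lactone `CC1=C[C@H]2C(=O)O[C@@H]1C=C2C(F)(F)F`. On the right stand `Cc1ccc(C(F)(F)F)cc1`, a benzene ring carrying a methyl group and a trifluoromethyl group on opposite ring positions, and carbon dioxide, `O=C=O`.

The step drawn here, read from left to right, is a retro-Diels-Alder loss of carbon dioxide from the bicyclic adduct of a 2-pyrone and an alkyne.

How is the starting molecule built? Its two bridgehead carbons are C8 and C2, each carrying one hydrogen. Three bridges of two atoms run between them. One bridge is C4 and C5, joined by a double bond, with C4 bonded to C8 and C5 bonded to C2. Another is C11 and C9, also joined by a double bond, with C11 bonded to C8 and C9 bonded to C2. The third is the lactone bridge: the carbonyl carbon C10, bonded to C8, and the ring oxygen O7, bonded to C2.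

Which bonds break? Two bonds break, C8-C10 and C2-O7, and no bond forms. Both belong to the lactone bridge, one at each bridgehead. The atoms C10 and O7 leave with the carbonyl oxygen as carbon dioxide, and O7-C10 rises to a double bond.

What becomes of the carbons left behind? C8, C4, C5, C2, C9 and C11 stay as one six-membered ring. C8-C4, C8-C11, C5-C2 and C2-C9 are drawn single on the left, and they gain double-bond character. C4-C5 and C11-C9 are drawn double on the left, and they lose part of theirs. The ring on the right is a benzene ring, with C5 and C11 opposite each other.

What does this step carry at and next to the reacting atoms? C8 and C2 each hold a hydrogen and the ring carbons named above. Next to C8, the alkene carbon C11 carries the trifluoromethyl group, and C4 carries a hydrogen. Next to C2, the alkene carbon C5 carries the methyl group, and C9 carries a hydrogen. C10 carries the carbonyl oxygen.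

At B3LYP-D3(BJ)/def2-SVP in the gas phase: electronic energies, counted from the minimum at the reactant end of the path; a bond's progress is the share made of its change in Wiberg bond order between the path's two ends. The step has a barrier of 16.1 kcal/mol and a reaction energy of -52.1 kcal/mol. The saddle point has C8-C10 at 1.76 Å (bond order 0.63) and C2-O7 at 1.93 Å (bond order 0.45). At the saddle point the two breaking bonds have come 40% of their way on the mean; its class, 372 steps computed alike, has a median of 39%, with eight of ten from 36% to 41%: this step lies at the upper edge of that span, within a point of its end. Of these steps the half with a reaction energy of -53.4 kcal/mol or under has its saddle points at a median of 39%, the other half at 39%: within a point of each other: in this class the two halves do not part; this step is of the less downhill half. Its class beside two others computed alike, in the order of their median reaction energies; each gives that median and the median of how far the bonds have come at the saddle points: this step's own class, 372 steps: -53.4 kcal/mol, 39%; 1,493 steps of the kind a 1,3-dipolar cycloaddition of a nitrile oxide to an alkene: -34.6 kcal/mol, 26%; 47 steps of the kind an addition of a carboxylic acid to a carbodiimide over a ring of six, giving the O-acylisourea: -5.9 kcal/mol, 48%. Over the steps of this step's class the bond in C8-C10's place is the further along at the saddle point in 0 of every 100, the one in C2-O7's place in 83; in 17 the two are level or no call can be made; in this step C2-O7 is the further along. Within 3 points of the median of this step's class: there lie eight of ten or more of its steps, and so much a next step of the class has to allow for. At the more reliable ωB97M-V/def2-TZVP the median reaction energy for the 1,3-dipolar cycloaddition of a nitrile oxide to an alkene would be about -45 kcal/mol in place of -34.6 kcal/mol.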